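The bonds to be made and broken carry their atom labels in `[H]/N=C\[N:3](N)[O:7][CH:6](C)C>>[H]/N=C\[N+:3](N)([O-:7])[CH:6](C)C`. This step is classed by the bonds that change in it: a carbon-nitrogen bond forms and a carbon-oxygen bond breaks; the other members are steps that start from one molecule, taken from two public data sets and computed anew, that share this pattern. Of a structure only the changing bonds, and which of them have an atom in common, decide on membership; 10 non-hydrogen atoms is the largest member's size. C6-N3 forms and C6-O7 breaks, and C6 is the atom common to these two bonds. The reactant `[H]/N=C\[N:3](N)[O:7][CH:6](C)C` is an open chain with no ring and no formal charge. Its N3 carries three single bonds: one to an amino nitrogen, one to O7, and one to a carbon that has one hydrogen and a double bond to a nitrogen with a hydrogen of its own. O7 has two neighbours, N3 and C6. C6 is a secondary carbon bearing one hydrogen and two methyl groups, which makes the group on O7 an isopropyl group. The reacting atoms N3, O7 and C6 form a connected chain, with O7 in the middle, and the isopropyl group is attached at its end. In the product `[H]/N=C\[N+:3](N)([O-:7])[CH:6](C)C` the new bond joins C6 directly to N3, which now bears four substituents and a formal positive charge. O7 is bound to N3 alone and bears a formal negative charge. Counted from the minimum at the reactant end of the path: electronic energies, gas phase, geometries from B3LYP-D3(BJ)/def2-SVP throughout. 71.1 kcal/mol at B3LYP-D3(BJ)/def2-SVP, 70.3 kcal/mol at ωB97M-V/def2-TZVP: this step's barrier moves by -0.8 kcal/mol between the two. The 120 steps of its class computed alike show -0.6 kcal/mol in the median for that change, eight of ten between -2.1 kcal/mol and +3.6 kcal/mol: this step lies inside that span. A median move of -0.6 kcal/mol is less than the scatter around it: the allowance counts for more than the median; for a next step computed alike expect the barrier at ωB97M-V/def2-TZVP within 4.2 kcal/mol of its barrier at B3LYP-D3(BJ)/def2-SVP plus the class's median: the sum lay that near in eight of ten or more of the steps counted. Taken as it is, this step's barrier at B3LYP-D3(BJ)/def2-SVP misses the one at ωB97M-V/def2-TZVP by 0.8 kcal/mol; the sum with the median, 70.5 kcal/mol, is 0.2 kcal/mol off, within the allowance. This step belongs to the 120 steps counted.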